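`COC(=O)[CH:8]=[N+:4]=[N-:3].C[C:2]#[C:1]CO`

Right, look at the bonds. Two have to be made in this step, C8-C1 and N3-C2, and you can read both off the reaction as drawn: `COC(=O)[CH:8]=[N+:4]=[N-:3].C[C:2]#[C:1]CO>>COC(=O)[C@@H:8]1[N:4]=[N:3][C:2](C)=[C:1]1CO`. No bond is drawn as breaking outright; instead, C8-N4 drops to a single bond, and C1-C2 goes from a triple bond to a double bond.

On the left you have two molecules. In the diazo compound `COC(=O)[CH:8]=[N+:4]=[N-:3]`, C8 carries one hydrogen and the ester group. It is double-bonded to N4, which is double-bonded in turn to N3. As drawn, N4 has the formal positive charge and N3 the formal negative charge. In the alkyne `C[C:2]#[C:1]CO`, C2 carries a methyl group and C1 a hydroxymethyl group, and those two carbons share the triple bond.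

Now go to the right-hand side. The product `COC(=O)[C@@H:8]1[N:4]=[N:3][C:2](C)=[C:1]1CO` contains a five-membered ring. Walk round it and you meet C8, N4, N3, C2 and C1, and then you are back at C8. The ester group has stayed on C8, the methyl group on C2 and the hydroxymethyl group on C1, and the formal charges have gone. The step drawn here, read from left to right, is a 1,3-dipolar cycloaddition of a diazo compound to an alkyne.

You need two conventions for everything that comes next. Energies are given in electronic energy at B3LYP-D3(BJ)/def2-SVP in the gas phase and a barrier is counted from the complex of the two partners, unless something else is named. Also, by bond order is meant the Wiberg bond order in the IAO basis.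

Now keep your eye on the pairs C8 with C1 and N3 with C2. Once 26% of the stretch of the path in which the bonds change lies behind, the electronic energy at B3LYP-D3(BJ)/def2-SVP in the gas phase has come to 27.3 kcal/mol above the complex of the two partners; C8-C1 measures 2.35 Å (bond order 0.22), N3-C2 measures 2.28 Å (0.22).

Where does the transition state for closing C8-C1 and N3-C2 lie? The transition state lies at 33% of the stretch of the path in which the bonds change.

How high is the barrier to joining C8 to C1 and N3 to C2? The calculation gives a 27.9 kcal/mol barrier at B3LYP-D3(BJ)/def2-SVP in the gas phase, in electronic energy, above the complex of the two partners. Beside it stands a 29.0 kcal/mol barrier at ωB97M-V/def2-TZVP//B3LYP-D3(BJ)/def2-SVP in the gas phase, in electronic energy, above the complex of the two partners.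

How far have C8-C1 and N3-C2 come at that point? At the transition state the two forming bonds stand, on average, at 28% of their change in bond order; under 40% counts as early and over 60% as late, so it is early; the per cent of the stretch measures something else, the place on the way.

At the transition state the reacting atoms form a ring of five atoms, and the shape is s-trans: the oxygen of the non-reacting carbonyl group on C8 has its place on the side of its bond to C8 away from the double bond C8-N4. Along the path the bonds change in one stage.

Move on along the path and come back to the pairs C8 with C1 and N3 with C2. Once 76% of the stretch of the path in which the bonds change lies behind, the electronic energy at B3LYP-D3(BJ)/def2-SVP in the gas phase has come to 2.5 kcal/mol below the complex of the two partners; C8-C1 measures 1.76 Å (bond order 0.84), N3-C2 measures 1.77 Å (0.81). The point at 76% of that stretch is not the path's end: its energy stands 32.0 kcal/mol above the minimum at the product end of the path. For the whole step, the calculation finds a -34.5 kcal/mol reaction energy at B3LYP-D3(BJ)/def2-SVP in the gas phase, in electronic energy, between the minima at the two ends of the path.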